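`O=C[C:6]([CH:1]=[CH2:4])=[CH2:9].c1ccc([CH:7]=[S:5])cc1`

What happens to this reaction when the group on C7 goes from cyclopropyl to phenyl?

Let us put the phenyl member on the board: `O=C[C:6]([CH:1]=[CH2:4])=[CH2:9].c1ccc([CH:7]=[S:5])cc1>>O=C[C:6]1=[CH:1][CH2:4][C@@H:7](c2ccccc2)[S:5][CH2:9]1`. The diene is `O=C[C:6]([CH:1]=[CH2:4])=[CH2:9]`, and it stays as drawn in both members. Its partner in the phenyl member is `c1ccc([CH:7]=[S:5])cc1`; in the cyclopropyl member the partner is `C1CC1[CH:7]=[S:5]`. Reading the drawing, we see C4-C7 form and C9-S5 form, and a ring of six atoms closes in the product. The group we vary stands directly on C7, an atom that gains a bond in this step. C7 also carries S5, the other atom of the partner that gains a bond.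

We start with the plainest question: how high is the barrier in each member? Before any number, a word on the energies: unless something else is named, an energy here is an electronic energy at ωB97M-V/def2-TZVP on geometries from B3LYP-D3(BJ)/def2-SVP in the gas phase and a barrier is counted from the separated molecules. In the calculation, going from the cyclopropyl member to the phenyl member lowers the barrier in electronic energy above the separated molecules at ωB97M-V/def2-TZVP//B3LYP-D3(BJ)/def2-SVP in the gas phase by 2.2 kcal/mol, from 9.1 kcal/mol to 6.9 kcal/mol. We set a second comparison beside it: the barrier in electronic energy above the separated molecules at B3LYP-D3(BJ)/def2-SVP in the gas phase for the cyclopropyl member, 3.3 kcal/mol, is higher than that for the phenyl member, 0.6 kcal/mol.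

Now we walk to each transition state and read the bonds and the charges there. For those, charges are IAO charges and bond orders are Wiberg bond orders in the IAO basis, at B3LYP-D3(BJ)/def2-SVP. C7 carries the group, and the bond that C7 makes is C4-C7. How does it stand beside C9-S5 in each member? At the transition state of the cyclopropyl member, C9-S5 and C4-C7 are about equally far along. The phenyl member goes on the board next to it: at the transition state of the phenyl member, C4-C7 is less advanced than C9-S5.

How evenly do the two new bonds change, then? The synchronicity at the transition state of the phenyl member, 0.67, is smaller than that at the transition state of the cyclopropyl member, 0.96. And how far have they come? The mean share of their change in bond order that the two forming bonds have made at the transition state of the phenyl member, 40%, is larger than that at the transition state of the cyclopropyl member, 34%. Where on the path does each transition state stand? The transition state of the cyclopropyl member is early, and the transition state of the phenyl member is central. And where does each step end, once the ring has closed? The reaction energy in electronic energy between the separate, relaxed molecules of the two sides at ωB97M-V/def2-TZVP//B3LYP-D3(BJ)/def2-SVP in the gas phase for the cyclopropyl member, -45.1 kcal/mol, and that for the phenyl member, -44.3 kcal/mol, are about the same.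

Now the charges, atom by atom, on the four atoms that gain a bond. At the two ends of the diene, the charge on C4 at the transition state of the cyclopropyl member, -0.26 e, and that at the transition state of the phenyl member, -0.27 e, are about the same, and the charge on C9 at the transition state of the phenyl member, -0.26 e, is more negative than that at the transition state of the cyclopropyl member, -0.23 e. At the atom that carries the group, the charge on C7 at the transition state of the phenyl member, -0.21 e, is more negative than that at the transition state of the cyclopropyl member, -0.18 e. One reacting atom remains, S5, joined to C7 in both partners. The charge on S5 at the transition state of the cyclopropyl member, -0.08 e, is more negative than that at the transition state of the phenyl member, 0.01 e.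

Does the charge on S5 go with the barrier in this pair?

In this pair the lower barrier in electronic energy above the separated molecules at ωB97M-V/def2-TZVP//B3LYP-D3(BJ)/def2-SVP in the gas phase goes with the more positive charge on S5 at the transition state.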